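I start with what is drawn. `CC(C)/[CH:1]=[CH:8]/[CH2:3][Si:2](F)(F)F>>CC(C)[C@H:1]([CH:8]=[CH2:3])[Si:2](F)(F)F` On the left, C1 carries an isopropyl group and a hydrogen, and it is doubly bonded to C8. C8 is joined to C3, a methylene carbon. C3 holds Si2, and Si2 carries three fluorines. On the right, Si2 is bonded to C1, which still holds the isopropyl group, and C8 and C3 make up a vinyl group. The step drawn here, read from left to right, is a 1,3-silyl shift of an allylsilane.

Now I write down the changes. Si2-C1 forms. Si2-C3 breaks. C3-C8 rises to a double bond. C8-C1 drops to a single bond. C1 bears four different groups on the right, so it is a stereocentre in the product as drawn.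

Next I fix where the structures come from. The saddle point and the minima on both sides were optimised at B3LYP-D3(BJ)/def2-SVP, and every other level here is a single point on those structures. That leaves three questions. How high is this saddle point? How far does that number differ from level to level? What separates the two minima?

I settle the convention now: energies are given in electronic energy at B3LYP-D3(BJ)/def2-SVP in the gas phase, unless something else is named, and a barrier is counted from the minimum at the reactant end of the path.

The shifts come first. I begin with the level that shares its first name with the starting level. From B3LYP-D3(BJ)/def2-SVP to B3LYP/6-31G(d)//B3LYP-D3(BJ)/def2-SVP the barrier, counted from the minimum at the reactant end of the path, rises by 3.1 kcal/mol; both barriers are in electronic energy in the gas phase. Now a new name and a new basis set. From B3LYP-D3(BJ)/def2-SVP to PBE0-D3(BJ)/def2-TZVP//B3LYP-D3(BJ)/def2-SVP the barrier, counted from the minimum at the reactant end of the path, falls by 1.2 kcal/mol; both barriers are in electronic energy in the gas phase. Same basis set, another name. From B3LYP-D3(BJ)/def2-SVP to ωB97M-V/def2-TZVP//B3LYP-D3(BJ)/def2-SVP the barrier, counted from the minimum at the reactant end of the path, moves by 0.7 kcal/mol, which counts as about the same; both barriers are in electronic energy in the gas phase. One more name on that basis set. From B3LYP-D3(BJ)/def2-SVP to ωB97X-D/def2-TZVP//B3LYP-D3(BJ)/def2-SVP the barrier, counted from the minimum at the reactant end of the path, rises by 1.9 kcal/mol; both barriers are in electronic energy in the gas phase.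

Now I turn to the barriers themselves, in the same order of levels. Keeping the structures of the saddle point and of the minima on both sides as B3LYP-D3(BJ)/def2-SVP gave them, the barrier in electronic energy above the minimum at the reactant end of the path in the gas phase is 46.2 kcal/mol at B3LYP-D3(BJ)/def2-SVP, 49.3 kcal/mol at B3LYP/6-31G(d), 45.0 kcal/mol at PBE0-D3(BJ)/def2-TZVP, 46.9 kcal/mol at ωB97M-V/def2-TZVP and 48.1 kcal/mol at ωB97X-D/def2-TZVP.

My remaining question is the gap between the two minima. From the level of the optimised structures I take a 2.7 kcal/mol reaction energy between the minima at the two ends of the path, in electronic energy at B3LYP-D3(BJ)/def2-SVP in the gas phase. The step then carries a 5.3 kcal/mol reaction energy between the minima at the two ends of the path, in electronic energy at B3LYP/6-31G(d)//B3LYP-D3(BJ)/def2-SVP in the gas phase. Next comes a 5.0 kcal/mol reaction energy between the minima at the two ends of the path, in electronic energy at PBE0-D3(BJ)/def2-TZVP//B3LYP-D3(BJ)/def2-SVP in the gas phase. I note a 4.1 kcal/mol reaction energy between the minima at the two ends of the path, in electronic energy at ωB97M-V/def2-TZVP//B3LYP-D3(BJ)/def2-SVP in the gas phase. I close with a 5.0 kcal/mol reaction energy between the minima at the two ends of the path, in electronic energy at ωB97X-D/def2-TZVP//B3LYP-D3(BJ)/def2-SVP in the gas phase.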